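`C[C:1]#[CH:9].FC(F)(F)c1ccc([S:5][OH:3])cc1>>C[C:1](=[CH2:9])[S@:5](c1ccc(C(F)(F)F)cc1)=[O:3]`

`C[C:1]#[CH:9].COc1ccc([S:5][OH:3])cc1>>COc1ccc([S@@:5]([C:1](C)=[CH2:9])=[O:3])cc1`

One class holds both reactions shown: taken from left to right as drawn, either one is a syn addition of a sulfenic acid to an alkyne over five centres, giving the vinyl sulfoxide.

The 4-(trifluoromethyl)phenyl member and the 4-methoxyphenyl member have the same alkyne on the left-hand side: C9 is its terminal carbon and bears one hydrogen, C1 bears the methyl group, and a triple bond joins the two. Beside the alkyne stands, in each member, a sulfenic acid: an aryl group on S5, S5 bonded to O3, and O3 bonded to H3. The right-hand side of each member is one molecule, a vinyl sulfoxide. In it S5 is bonded to C1, which still bears the methyl group, and the former H3 stands on C9, which now carries two hydrogens as a methylene end. Two bonds are new on the right-hand side, C9-H3 and C1-S5, and one is gone, O3-H3. C9-C1 is drawn there as a double bond, and the sulfur-oxygen bond is drawn double as well. The members differ in one group, the aryl group on S5. In the 4-(trifluoromethyl)phenyl member it is a benzene ring with a trifluoromethyl group para to the ring carbon bonded to S5; in the 4-methoxyphenyl member a methoxy group has that ring position. On both sides of each reaction the ring stands directly on S5, an atom whose bonds change, and the trifluoromethyl or methoxy group lies further off, across the ring.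

A difference of 1.0 kcal/mol or less is too close to call; above that, the lower reaction energy is the more negative or less positive one; a reaction energy is, for both members, the difference between the separate, relaxed molecules of the two sides, left-hand side subtracted from right-hand side; in the solvent model no structure is relaxed again: reactants and products stand as optimised in the gas phase; only the medium changes; the reaction energies stay electronic and at B3LYP-D3(BJ)/def2-SVP.

The 4-(trifluoromethyl)phenyl member's reaction energy in the gas phase amounts to -23.8 kcal/mol, the 4-methoxyphenyl member's to -25.8 kcal/mol; the difference comes to 2.0 kcal/mol, and the lower value belongs to the 4-methoxyphenyl member.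

Taken in a conductor-like polarizable continuum model of toluene, the reaction energy is -22.6 kcal/mol in the 4-(trifluoromethyl)phenyl member's case and -24.9 kcal/mol in the 4-methoxyphenyl member's; the 4-methoxyphenyl member's reaction energy is the lower of the two, by 2.3 kcal/mol.

Subtracting the 4-(trifluoromethyl)phenyl member's reaction energy from the 4-methoxyphenyl member's gives the energy of a formal exchange: the 4-methoxyphenyl member's reaction forwards, the 4-(trifluoromethyl)phenyl member's backwards.

As the medium changes, the 4-(trifluoromethyl)phenyl member's reaction energy shifts by +1.2 kcal/mol, the 4-methoxyphenyl member's by +0.9 kcal/mol; with its sign, the difference is -2.0 kcal/mol before and -2.3 kcal/mol after the change, 0.3 kcal/mol apart.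

In this class, where 217 pairs of 172 reactions are counted, by size, reaction energies shift by 0.5 kcal/mol in the median and differences change by 0.3 kcal/mol; eight in ten differences change by no more than 0.5 kcal/mol; ranking is possible in the gas phase for 144 pairs: in the conductor-like model of toluene the ranking comes out the same in 137, opposite in none, too close to call in 7; this pair is part of that count.

Given a further pair from this class, estimate the difference in the conductor-like model of toluene by the one in the gas phase; eight times out of ten the two lie within 0.5 kcal/mol; in 137 of the 144 ranked pairs the lower member stays the same; one reaction energy alone shifts by 0.5 kcal/mol in the median, more than the 0.3 kcal/mol of a difference but short of double; what is measured is the change of medium, not the error of the continuum model.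

Carried over unchanged, this pair's difference would be off by 0.3 kcal/mol, within the 0.5 kcal/mol allowed; the 4-methoxyphenyl member stays the lower member, in the gas phase and in the conductor-like model of toluene.

How often such an estimate holds was counted on some computed cases of the class; for further cases it may hold less often.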